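How high is the barrier for this step, and how far does that number differ from one level of theory to another?

Let us begin with the bonds that have to be made and broken in `Brc1ccc([C:2]2=[CH:1][CH2:8]O[CH2:6]2)cc1>>Brc1ccc(-[c:2]2[cH:1][cH:8]o[cH:6]2)cc1.[H][H]`: H8-H6 forms, while H8-C8 and C6-H6 break. Inside the ring, C8-C1 rises to a double bond, C2-C6 rises to a double bond, and C1-C2 drops to a single bond. Keep the count straight: two bonds break, one forms, and three ring bonds change their order.

Now read the reactant `Brc1ccc([C:2]2=[CH:1][CH2:8]O[CH2:6]2)cc1` slowly. Its ring holds five atoms: C1, C2, C6, the oxygen and C8. The bromophenyl group stands on C2. H8 is bonded to C8 and H6 to C6, and these two carbons are both bonded to the oxygen. The two hydrogens leave as `[H][H]`, and the ring ends up in `Brc1ccc(-c2ccoc2)cc1`. The step drawn here, read from left to right, is a loss of dihydrogen from a five-membered ring (a 1,4-elimination across the ring).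

That leaves two open questions. What does the barrier come to at each level? And what does the reaction energy come to?

One thing needs to be clear from the start. The saddle point and the minima on both sides were optimised at B3LYP-D3(BJ)/def2-SVP, and every other level here is a single point on those geometries.

The level is B3LYP-D3(BJ)/def2-SVP in the gas phase and the energies are given in electronic energy, unless something else is named; a barrier is counted from the reactant at its lowest located minimum. The climb to the saddle point of this step comes out as a barrier in electronic energy above the reactant at its lowest located minimum at B3LYP-D3(BJ)/def2-SVP in the gas phase that comes to 51.4 kcal/mol. Between the two sides of the reaction, the calculation finds a reaction energy of 13.7 kcal/mol in electronic energy between the separate, relaxed molecules of the two sides at B3LYP-D3(BJ)/def2-SVP in the gas phase.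

Now carry both questions to the next level, B3LYP/6-31G(d). Here the step has a barrier in electronic energy above the reactant at its lowest located minimum at B3LYP/6-31G(d)//B3LYP-D3(BJ)/def2-SVP in the gas phase that comes to 55.8 kcal/mol. Look at the shift as a number for this one saddle point alone: going from B3LYP-D3(BJ)/def2-SVP to B3LYP/6-31G(d)//B3LYP-D3(BJ)/def2-SVP, in electronic energy in the gas phase, raises the barrier, counted from the reactant at its lowest located minimum, by 4.4 kcal/mol. For the two sides, this single point yields a reaction energy of 13.7 kcal/mol in electronic energy between the separate, relaxed molecules of the two sides at B3LYP/6-31G(d)//B3LYP-D3(BJ)/def2-SVP in the gas phase.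

One level remains, and we ask it the same two questions. The step now carries a barrier in electronic energy above the reactant at its lowest located minimum at ωB97X-D/def2-TZVP//B3LYP-D3(BJ)/def2-SVP in the gas phase that comes to 55.6 kcal/mol. The two sides are separated by a reaction energy of 15.7 kcal/mol in electronic energy between the separate, relaxed molecules of the two sides at ωB97X-D/def2-TZVP//B3LYP-D3(BJ)/def2-SVP in the gas phase. Finally, the shift for this saddle point: going from B3LYP-D3(BJ)/def2-SVP to ωB97X-D/def2-TZVP//B3LYP-D3(BJ)/def2-SVP, in electronic energy in the gas phase, raises the barrier, counted from the reactant at its lowest located minimum, by 4.2 kcal/mol.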